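`Brc1ccc([CH2:4][OH:7])cc1.C/[CH:9]=[N:5]/C>>Brc1ccc([CH:4]=[O:7])cc1.C[CH2:9][NH:5]C`

`Fc1ccccc1[CH2:4][OH:7].C/[CH:9]=[N:5]/C>>Fc1ccccc1[CH:4]=[O:7].C[CH2:9][NH:5]C`

One class holds both reactions shown: taken from left to right as drawn, either one is an uncatalysed transfer of two hydrogens from an alcohol to an imine.

One thing separates the two reactions: the aryl group on C4, which carries bromine in the 4-bromophenyl member and fluorine in the 2-fluorophenyl member. On the left-hand side of each reaction stands a benzylic alcohol bearing that aryl group, with H4 and O7 on C4 and H7 on O7. Beside it stands the same imine, with C9 doubly bonded to N5. On the right-hand side stand an aldehyde, with the aryl group on C4, and an amine. The right-hand side has two bonds that the left-hand side lacks: H4-C9 and H7-N5. Two bonds are gone: H4-C4 and O7-H7. C4-O7 rises to a double bond, and C9-N5 drops to a single bond. The aryl group is attached directly to C4, an atom whose bonds change, on both sides of each reaction. The halogen stands further off. In the 4-bromophenyl member, bromine sits para to the ring carbon joined to C4. In the 2-fluorophenyl member, fluorine sits on the ring carbon next to the one joined to C4. Each halogen has that same place on both sides.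

A reaction energy is, for both members, the difference between the separate, relaxed molecules of the two sides, left-hand side subtracted from right-hand side; what is compared throughout is the electronic reaction energy in the gas phase; reaction energies are ranked with their signs, the more negative being the lower, and not ranked at 1.0 kcal/mol or less apart; the four numbers rest on the structures optimised at B3LYP-D3(BJ)/def2-SVP.

For the reaction energy at B3LYP-D3(BJ)/def2-SVP the calculation returns -8.6 kcal/mol for the 4-bromophenyl member and -7.5 kcal/mol for the 2-fluorophenyl member, so that the 4-bromophenyl member lies 1.1 kcal/mol lower.

At ωB97M-V/def2-TZVP, -6.0 kcal/mol is computed as the reaction energy of the 4-bromophenyl member, -4.8 kcal/mol as that of the 2-fluorophenyl member, so that the 4-bromophenyl member lies 1.2 kcal/mol lower.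

On paper, the 2-fluorophenyl member's reaction forwards and the 4-bromophenyl member's backwards add up to an exchange, whose energy is the 2-fluorophenyl member's reaction energy less the 4-bromophenyl member's.

The shifts from B3LYP-D3(BJ)/def2-SVP to ωB97M-V/def2-TZVP are +2.6 kcal/mol (the 4-bromophenyl member) and +2.7 kcal/mol (the 2-fluorophenyl member); the difference reads +1.1 kcal/mol at B3LYP-D3(BJ)/def2-SVP and +1.2 kcal/mol at ωB97M-V/def2-TZVP and so changes by 0.1 kcal/mol.

For 166 pairs from 154 reactions of the class, this change of level shifts a reaction energy by 1.7 kcal/mol and the difference within a pair by 0.7 kcal/mol, median sizes; in eight pairs out of ten the difference changes by at most 1.3 kcal/mol; a lower member can be named at B3LYP-D3(BJ)/def2-SVP in 111 pairs: at ωB97M-V/def2-TZVP the same member is lower in 106, the other in none, and the call is too close in 5; that count includes this pair.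

On a further pair from this class, no correction is applied: the difference at B3LYP-D3(BJ)/def2-SVP is taken over at ωB97M-V/def2-TZVP, and eight times out of ten that misses by 1.3 kcal/mol or less; the ranking is kept in 106 of 111 ranked pairs; the 0.7 kcal/mol of a difference compares with 1.7 kcal/mol for a reaction energy on its own: at least double; what is measured is the change of level, not the error of either level.

Held against that rule, this pair's difference changes by 0.1 kcal/mol, within the rule's 1.3 kcal/mol; and the 4-bromophenyl member keeps the lower reaction energy from B3LYP-D3(BJ)/def2-SVP to ωB97M-V/def2-TZVP.

How often such an estimate holds was counted on some computed cases of the class; for further cases it may hold less often.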